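`CC(C)(C)[N:2]=[N+:4]=[N-:5].C[C:9]#[C:1]Br>>CC(C)(C)[n:2]1[n:4][n:5][c:9](C)[c:1]1Br`

`C=CC[N:2]=[N+:4]=[N-:5].C[C:9]#[C:1]Br>>C=CC[n:2]1[n:4][n:5][c:9](C)[c:1]1Br`

The two reactions drawn here belong to one class: read from left to right, each is a 1,3-dipolar cycloaddition of an azide to an alkyne.

One change separates the two structures: the group on N2 is tert-butyl in the tert-butyl member and allyl in the allyl member. Tert-butyl member: a quaternary carbon carrying three methyl groups is bonded to N2. Allyl member: a methylene carbon is bonded to N2 and carries a vinyl group. Everything else is shared. Each azide is a chain of three nitrogens, N2, N4 and N5, drawn with a formal plus charge on the central N4 and a formal minus charge on the terminal N5. The partner in both reactions is one alkyne: C1 bears bromine, C9 bears a methyl group, and C1-C9 is a triple bond. Two bonds form, N2-C1 and N5-C9, and none breaks. N2 is one of the atoms that gains a bond, so the changed group sits directly on a reacting atom. Each product is a triazole, a ring of five atoms made of N2, N4, N5, C9 and C1, with no formal charges drawn. Its bromine stands on C1, next to the substituted N2; its methyl group stands on C9, next to N5.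

The kind of energy and the medium stay the same throughout: electronic energy, in the gas phase; each structure is the one optimised at B3LYP-D3(BJ)/def2-SVP, whatever the level of its energy; a barrier means, for both members, the height above the separated molecules; which barrier is the lower is said only for gaps over 1.0 kcal/mol.

At M06-2X/def2-TZVP the calculation gives 25.1 kcal/mol for the tert-butyl member and 22.7 kcal/mol for the allyl member: the allyl member has the lower one, by 2.4 kcal/mol.

The tert-butyl member comes to a barrier of 22.1 kcal/mol at ωB97M-V/def2-TZVP, the allyl member to one of 20.2 kcal/mol: the allyl member has the lower one, by 1.9 kcal/mol.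

The tert-butyl member's barrier moves by -3.0 kcal/mol from M06-2X/def2-TZVP to ωB97M-V/def2-TZVP, the allyl member's by -2.5 kcal/mol; the gap between the two, counted as the allyl member's barrier less the tert-butyl member's, changes from -2.4 kcal/mol to -1.9 kcal/mol, by 0.5 kcal/mol.

Among 420 counted pairs that 327 reactions of the class form, a gap moves by 0.1 kcal/mol in the median where a barrier moves by 2.6 kcal/mol (sizes alone), and by 0.3 kcal/mol or less in eight pairs of ten; the order that is called at M06-2X/def2-TZVP, in 229 pairs, stands at ωB97M-V/def2-TZVP in 217, is turned round in none and is too close to call in 12; this pair is among those counted.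

For a further pair of this class, the gap at ωB97M-V/def2-TZVP is usually found within 0.3 kcal/mol of the gap at M06-2X/def2-TZVP; a single barrier is another matter: its median move, 2.6 kcal/mol, is at least twice the gap's, 0.1 kcal/mol; none of these numbers says how accurate either level is.

For this pair the gap's move is 0.5 kcal/mol: beyond the 0.3 kcal/mol of eight in ten; the allyl member has the lower barrier at M06-2X/def2-TZVP and at ωB97M-V/def2-TZVP alike: the order holds.

How often such an estimate holds was counted on some computed cases of the class; for further cases it may hold less often.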